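Look at the two molecules as drawn before you think about any energy. The nitrile `C[CH2:8][C:10]#[N:6]` carries its cyano group, C10 and N6, directly on C8, and C8 also holds a methyl group and the hydrogen H8. The alcohol `[OH:1][CH2:5][CH3:7]` has its hydroxyl group, O1 and H1, on the methylene carbon C5, and C5 is joined to the methyl carbon C7.

What has to change to reach `[CH2:5]=[O:1]`, `[CH4:7]` and `C[CH:8]=[C:10]=[NH:6]`? Read it off the labels. O1-H1 breaks, and H1-N6 forms, so the hydroxyl hydrogen ends on the nitrogen. C8-H8 breaks, and C7-H8 forms, so the methyl group of the alcohol takes H8 with it. C5-C7 breaks, which sets that methyl group free. In the drawn products C5-O1 rises to a double bond, C8-C10 rises to a double bond, and the triple bond C10-N6 is drawn as a double bond. Three bonds break and two form in the same step. At the saddle point the reacting atoms form a ring of eight atoms.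

Where was that saddle point found? It was optimised, like the minima on both sides, at B3LYP-D3(BJ)/def2-SVP in the gas phase; every other level is a single point on those structures. Before any energy you need the convention: barriers are counted from the separated molecules; unless something else is named they are given in electronic energy, in the gas phase, at B3LYP-D3(BJ)/def2-SVP.

How high is the barrier, and how does the number differ from one level to another? In the calculation, with the saddle point and the minima on both sides kept as optimised at B3LYP-D3(BJ)/def2-SVP, the barrier in electronic energy above the separated molecules in the gas phase comes to 78.9 kcal/mol at B3LYP-D3(BJ)/def2-SVP, 84.9 kcal/mol at B3LYP/def2-SVP and 90.1 kcal/mol at M06-2X/def2-TZVP.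

What about the energy of the reaction itself? With the geometry's own level you get a 37.6 kcal/mol reaction energy in electronic energy between the separate, relaxed molecules of the two sides at B3LYP-D3(BJ)/def2-SVP in the gas phase. The second level yields a 35.4 kcal/mol reaction energy in electronic energy between the separate, relaxed molecules of the two sides at B3LYP/def2-SVP//B3LYP-D3(BJ)/def2-SVP in the gas phase. The third level gives a 42.7 kcal/mol reaction energy in electronic energy between the separate, relaxed molecules of the two sides at M06-2X/def2-TZVP//B3LYP-D3(BJ)/def2-SVP in the gas phase.

Now set the barriers against the geometry's own level. What does the dispersion term do here? The computed answer is that at B3LYP-D3(BJ)/def2-SVP, in electronic energy, the D3(BJ) dispersion term lowers the barrier, counted from the separated molecules, by 6.0 kcal/mol. And the remaining level? For this saddle point, in electronic energy in the gas phase, the change from B3LYP-D3(BJ)/def2-SVP to M06-2X/def2-TZVP//B3LYP-D3(BJ)/def2-SVP raises the barrier, counted from the separated molecules, by 11.3 kcal/mol.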